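`[Pd+:1]([c:6]1c([nH]nc1C)C(Nc1sc2C(C)(OC(C)(C)Cc2c1C(N)=O)C)=O)(<-[OH:3][B-:2](O)(O)[c:4]1ccc(cc1)F)<-[P:5](C)(C)C`

On both sides of the step the pyrazole ring sits on palladium through C6, with a methyl group on a neighbouring ring carbon and, on the other neighbour, a carboxamide whose nitrogen leads to a thiophene. That thiophene bears a primary carboxamide and is fused to a six-membered ring with an oxygen in it and a pair of methyl groups on each carbon flanking that oxygen.

`[Pd+:1]([c:6]1c([nH]nc1C)C(Nc1sc2C(C)(OC(C)(C)Cc2c1C(N)=O)C)=O)(<-[OH:3][B-:2](O)(O)[c:4]1ccc(cc1)F)<-[P:5](C)(C)C>>[Pd:1](<-[P:5](C)(C)C)([c:6]1c(n[nH]c1C(Nc1c(c2c(C(C)(OC(C)(C)C2)C)s1)C(=O)N)=O)C)(<-[OH:3][B:2](O)O)[c:4]1ccc(F)cc1`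

The step is an aryl transfer from boron to palladium (a transmetalation). The group that moves is the fluorophenyl ring, whose fluorine stands across the ring from C4. A neural network potential named OrbMol v2 provided structures and energies. In the drawing of the start, B2 carries O3, further hydroxyl groups and C4, and O3 gives its electrons to Pd1. Pd1 bears a positive charge there and B2 a negative one, and both charges are absent from the drawing of the end, where the boron fragment with its hydroxyl groups hangs on Pd1 through O3. Pd1 carries trimethylphosphine through P5. At the start C4 is bound to B2 and already reaches the fourth site on Pd1. The bond Pd1-C4 is completed, and C4-B2 is lost.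

The drawing leaves several matters open. Does C4 settle on Pd1 before it has parted from B2? What shape does B2 take along the way? Which atoms face each other across Pd1 during the transfer? Do O3 and C6 keep their places? What does the crossing cost?

Pd1-C4 passes from 2.33 Å through 2.16 Å at the saddle point to 2.03 Å. C4-B2 is 1.66 Å in the first minimum and 2.04 Å in the transition structure. The total of the angles between the oxygens at B2 reads 343° in the transition structure, against 330° in the first minimum and 360° in the second minimum. At the transition state C4 stands opposite P5, and O3 opposite C6. The angle P5-Pd1-C4 is 177° in the transition state and 176° in the second minimum. The angle C4-Pd1-O3 passes from 70° in the first minimum to 82° in the transition state and to 90° in the second minimum. In the first minimum Pd1-O3 is 2.11 Å, at the transition state 2.12 Å. Pd1-C6 passes from 1.99 Å through 1.99 Å at the saddle point to 1.98 Å.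

The potential stands in for ωB97M-V in def2-TZVPD. The energies belong to these same geometries. This is one step of the cycle, from a complex treated as formed. The path runs from the first minimum to the second minimum over the transition state described above. Counting starts at the starting minimum, in gas-phase electronic energy, if nothing else is said. The path crosses a saddle point 13.1 kcal/mol above the start in electronic energy. The barrier comes from one initial conformer. The thermal correction gives 12.1 kcal/mol as the free energy of activation at 298 K (low modes after Grimme). The end lies 4.9 kcal/mol below the start in electronic energy. The free energy of the step at 298 K comes to -5.8 kcal/mol. The second minimum faces 18.0 kcal/mol in electronic energy for the reverse step.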